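`C/[CH:1]=[C:6](\C)[CH:8](C)[NH2:3]`

Six atoms make up the ring at the saddle point: H1, C1, C6, C8, N3 and H3. In the starting amine `C/[CH:1]=[C:6](\C)[CH:8](C)[NH2:3]` all of these already sit in a chain, H1 on C1, C1 doubly bonded to C6, C6 joined to C8, C8 carrying N3, and N3 carrying H3. What closes the loop is the contact between the two hydrogens.

Reading round the ring, three bonds break: C1-H1, C8-C6 and N3-H3. One bond forms, H3-H1. C6-C1 rises to a triple bond and C8-N3 rises to a double bond. The molecule comes apart into three fragments, the imine `[H]/N=C/C`, the alkyne `CC#CC` and hydrogen `[H][H]`. The whole step reads `C/[CH:1]=[C:6](\C)[CH:8](C)[NH2:3]>>[H]/[N:3]=[CH:8]/C.C[C:1]#[C:6]C.[H][H]`.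

The saddle point and the minima on both sides of it were optimised at B3LYP-D3(BJ)/def2-SVP, and the other levels were then applied to those structures as they stood. For somebody who wants to quote a barrier, two questions are open. How high is the climb for this fragmentation? And how much does the answer move when the level is changed?

A word on conventions comes before any energy: barriers are counted from the minimum at the reactant end of the path; unless something else is named they are given in electronic energy, in the gas phase, at B3LYP-D3(BJ)/def2-SVP.

For the climb itself, keeping the structures of the saddle point and of the minima on both sides as B3LYP-D3(BJ)/def2-SVP gave them, the barrier in electronic energy above the minimum at the reactant end of the path in the gas phase is 96.9 kcal/mol at B3LYP-D3(BJ)/def2-SVP, 102.7 kcal/mol at M06-2X/def2-TZVP and 104.3 kcal/mol at ωB97M-V/def2-TZVP.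

Next to the barrier stands the energy of the three fragments against the amine. The geometry's own level has a reaction energy in electronic energy between the minima at the two ends of the path at B3LYP-D3(BJ)/def2-SVP in the gas phase that comes to 60.2 kcal/mol. The second level in the series yields a reaction energy in electronic energy between the minima at the two ends of the path at M06-2X/def2-TZVP//B3LYP-D3(BJ)/def2-SVP in the gas phase that comes to 58.0 kcal/mol. From the third level comes a reaction energy in electronic energy between the minima at the two ends of the path at ωB97M-V/def2-TZVP//B3LYP-D3(BJ)/def2-SVP in the gas phase that comes to 59.8 kcal/mol.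

That leaves the shifts of the barrier against the level of the geometry, taken in the same order. For the second level, going from B3LYP-D3(BJ)/def2-SVP to M06-2X/def2-TZVP//B3LYP-D3(BJ)/def2-SVP, in electronic energy in the gas phase, raises the barrier, counted from the minimum at the reactant end of the path, by 5.7 kcal/mol. For the third level, going from B3LYP-D3(BJ)/def2-SVP to ωB97M-V/def2-TZVP//B3LYP-D3(BJ)/def2-SVP, in electronic energy in the gas phase, raises the barrier, counted from the minimum at the reactant end of the path, by 7.4 kcal/mol.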